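`C=[C:9](C)[CH:7](C)[NH:4][CH:8]=O`

Which atoms make up the ring in which the bonds change? At the saddle point of this reaction there are four of them, C7, N4, C8 and C9: `C=[C:9](C)[CH:7](C)[NH:4][CH:8]=O>>[H]/[N:4]=[CH:7]/C.C=[C:9](C)[CH:8]=O`.

In this step, as in every member of its class, a carbon-carbon bond forms, a carbon-carbon bond breaks, a carbon-nitrogen bond breaks and a carbon-nitrogen single bond becomes a double bond; the members are steps that start from one molecule, all from two public data sets and recomputed here. For the class it counts which bonds change and which of them share an atom, nothing else in the molecule; no member has more than 10 non-hydrogen atoms.

What is the starting molecule? It is a single open chain, `C=[C:9](C)[CH:7](C)[NH:4][CH:8]=O`, a formamide whose nitrogen carries a branched alkenyl group. N4 bears one hydrogen and is bonded to C7 and to the formyl carbon C8. C8 bears a hydrogen and a doubly bonded oxygen. C7 bears a hydrogen and a methyl group, and it is bonded to C9. C9 is an alkene carbon: it bears a methyl group and a double bond to a methylene end.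

Which bonds change, and between which atoms? Two bonds break, C9-C7 and C8-N4. One bond forms, C9-C8, between the alkene carbon and the formyl carbon. C7-N4 rises to a double bond.

What comes out of the step? The one chain gives two molecules, `[H]/[N:4]=[CH:7]/C` and `C=[C:9](C)[CH:8]=O`. One is an imine: C7 now bears a methyl group, a hydrogen and the double bond to N4, and N4 bears a hydrogen. The other is an unsaturated aldehyde: C9 now bears the formyl group, with C8 as its carbon.

In this class one molecule passes through the saddle point; its barriers here are measured from the minimum at the reactant end of the path, at B3LYP-D3(BJ)/def2-SVP, on that level's own geometries and harmonic frequencies, the gas ideal at 1 atm, 298.15 K. To the electronic barrier are added the changes in zero-point energy and thermal enthalpy and the entropy term, which is minus the temperature times the change in entropy. In electronic energy the barrier is 94.3 kcal/mol, in free energy 92.5 kcal/mol: this step's correction comes to -1.8 kcal/mol. Over 151 counted steps of the class: a median correction of -3.0 kcal/mol, -4.1 kcal/mol to -1.5 kcal/mol for four in five; this step's correction lies inside that range. The rule to carry over: electronic barrier less 3.0 kcal/mol gives the barrier in free energy, within 1.5 kcal/mol for at least four in five counted steps. Checked on this step itself: 91.3 kcal/mol from the rule, 92.5 kcal/mol from the calculation, a distance of 1.2 kcal/mol, inside the margin.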